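`[Ni:5]([CH2:3][CH2:4]c1c(c(Br)c([nH]1)C(=O)OCC)-c1ccc(C)cc1)([Cl:6])<-[P:2](C(C)(C)C)(C(C)(C)C)c1ccccc1-c1ccccc1`

The organic partner is a chain, C3-C4, held on Ni5 through C3, and C4 carries H4 and a pyrrole ring bearing bromine, an ethyl ester and a methylphenyl group. What happens to this chain on the nickel? Here is the step, from the alkyl complex to the hydride alkene complex: `[Ni:5]([CH2:3][CH2:4]c1c(c(Br)c([nH]1)C(=O)OCC)-c1ccc(C)cc1)([Cl:6])<-[P:2](C(C)(C)C)(C(C)(C)C)c1ccccc1-c1ccccc1>>[NiH:5]<-1(<-[P:2](C(C)(C)C)(C(C)(C)C)c2c(-c3ccccc3)cccc2)(<-[CH2:3]=[CH:4]1c1[nH]c(C(=O)OCC)c(c1-c1ccc(cc1)C)Br)[Cl:6]`. The drawing shows a beta-hydride elimination at nickel. At the start Ni5 bears a biphenylyl di-tert-butylphosphine and chloride. The neural network potential OrbMol v2 yielded energies and coordinates. At the start H4 and C4 are held by Ni5 in an agostic contact, which the drawing does not show. By the drawing, Ni5-H4 forms, and C4-H4 breaks; C4 joins Ni5 as part of the bound alkene. The complex was taken as a singlet throughout.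

The forecaster had the structures, the type of step, the method and a remark on the start, and no number. The forecaster saw the carbon-hydrogen bond as already primed by its contact with the metal, which left H4 only a short slide onto Ni5 while C3-C4 tightened toward a side-on double bond. It judged that the arrangement around the metal would largely persist, with the emerging alkene opposite the phosphine and the new hydride opposite or almost opposite chloride, a comfortable place for so strong a donor. The phosphine, with its tertiary butyl groups and biaryl arm, seemed to favour low coordination and a compact core, although it crowded the substituted alkene a little. The electron-rich pyrrole on C4 was taken to weaken the breaking bond and to stabilise partial positive charge at C4 in the saddle, with the ester and bromine tempering this only mildly. The new alkene, conjugated with the ring, struck the forecaster as a somewhat poorer ligand than a simple alkene. The new bonds to hydrogen and alkene did not seem to repay the lost carbon-hydrogen and nickel-carbon bonds, and the forecaster looked for a mildly uphill step to a shallow minimum, with the barrier only a little above the product. At the saddle it pictured Ni5-H4 as almost formed, slightly beyond a terminal hydride length.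

Now follow the atoms through the calculation. In the reactant form Ni5-H4 is 1.63 Å, at the saddle point 1.43 Å, in the product form 1.43 Å. On Ni5-H4 in the transition structure the forecaster said 1.49 Å, which is 0.06 Å too long. In the reactant form C4-H4 comes to 1.22 Å. The saddle-point length of C4-H4 is left out, as the method fixes it less well. Ni5-C4 is 2.15 Å in the reactant form. Ni5-C3 passes from 1.88 Å in the reactant form to 2.02 Å in the transition structure. C3-C4 goes from 1.47 Å in the reactant form to 1.39 Å in the transition state and to 1.35 Å in the product form. Ni5-P2 stands at 2.22 Å at the saddle, against 2.33 Å in the reactant form and 2.15 Å in the product form. Ni5-Cl6 goes from 2.19 Å in the reactant form to 2.23 Å in the transition state and to 2.25 Å in the product form. On Ni5, C3 lies opposite P2 at the start and the former H4 opposite Cl6 at the end; rearranged forms were not computed.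

Then come the energies. OrbMol v2 imitates ωB97M-V/def2-TZVPD, and a small network taught at this level on similar steps corrected its electronic energies. Electronic energies contain no zero-point energy, while a hydrogen moves in this step. Numbers mean gas-phase electronic energy, counted from the starting form, except where stated. The step takes a climb of 3.0 kcal/mol in electronic energy to the saddle point. One initial conformer lies behind the barrier. The guess for the barrier in electronic energy, 6.0 kcal/mol, was 3.0 kcal/mol too high. The end lies 1.2 kcal/mol below the start in electronic energy. On end minus start in electronic energy the forecaster named 3.5 kcal/mol, which is 4.7 kcal/mol too high. Its companion figure for the climb is 2.7 kcal/mol as the free energy of activation at 298 K and one atmosphere (low modes after Grimme). The free energy of the step at 298 K comes to -0.8 kcal/mol. Thermal terms come from the uncorrected potential. In one direction, forward or back, the barrier is near the error of the method.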